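`CC(=O)OC[C:9](=O)[O:4]/[CH:6]=[N:8]/C>>CC(=O)OC[C:9](=O)[N:8](C)[CH:6]=[O:4]`

`C/[N:8]=[CH:6]/[O:4][CH:9]=O>>C[N:8]([CH:6]=[O:4])[CH:9]=O`

The pair shown is made of two reactions of a single class: from left to right as drawn, a Mumm rearrangement each time.

In both the acetoxymethyl member and the hydrogen member, a single open-chain molecule stands on each side, and the same labelled atoms, C6, O4, N8 and C9, carry the bond changes. On the left-hand side of each reaction, O4 links C9 to C6, and C6 is joined by a double bond to N8, which carries a methyl group. On the right-hand side, N8 is bonded to its methyl group, to C6 and to C9, and O4 is a terminal oxygen on C6. The right-hand side has the N8-C9 bond, which forms, and lacks the O4-C9 bond, which breaks. C6-O4 rises to a double bond, and C6-N8 drops to a single bond. The one group changed from member to member is the substituent on C9: a hydrogen atom in the hydrogen member, an acetoxymethyl group in the acetoxymethyl member. On each side this group stands on C9, an atom whose bonds change. In the acetoxymethyl member its methylene carbon is the atom attached to C9, while its ester oxygen and acetyl end stand further off.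

One definition serves both members: right-hand side less left-hand side, taken between the reactant and the product, each at its lowest located minimum; neither the kind of energy nor the medium changes: each number is an electronic reaction energy in the gas phase; the four numbers rest on the structures optimised at B3LYP-D3(BJ)/def2-SVP; a difference of 1.0 kcal/mol or less is too close to call; above that, the lower reaction energy is the more negative or less positive one.

The reaction energies at M06-2X/def2-TZVP are -16.5 kcal/mol (the acetoxymethyl member) and -20.4 kcal/mol (the hydrogen member); the difference comes to 3.9 kcal/mol, and the lower value belongs to the hydrogen member.

At ωB97M-V/def2-TZVP the acetoxymethyl member shows a reaction energy of -16.6 kcal/mol, the hydrogen member one of -20.7 kcal/mol: the hydrogen member is lower in reaction energy by 4.1 kcal/mol.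

The hydrogen member's reaction energy less the acetoxymethyl member's equals the energy of an exchange on paper, in which the hydrogen member's reaction runs forwards and the acetoxymethyl member's backwards.

On going from M06-2X/def2-TZVP to ωB97M-V/def2-TZVP the reaction energy of the acetoxymethyl member shifts by -0.1 kcal/mol, the one of the hydrogen member by -0.3 kcal/mol: the difference goes from -3.9 kcal/mol to -4.1 kcal/mol, a change of 0.2 kcal/mol.

For this class the count runs over 136 pairs, which draw on 109 reactions: 0.2 kcal/mol is the median size of a difference's change, 0.3 kcal/mol that of a reaction energy's shift; in eight pairs out of ten the change is 1.0 kcal/mol or less; of 103 pairs with a lower member at M06-2X/def2-TZVP, that member is still the lower at ωB97M-V/def2-TZVP in 102, the other one in none, and the call is too close in 1; this pair was itself counted.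

Given a further pair from this class, the difference at M06-2X/def2-TZVP serves as the estimate at ωB97M-V/def2-TZVP, to within 1.0 kcal/mol eight times out of ten; the ranking is kept in 102 of 103 ranked pairs; for a single reaction energy the median shift is 0.3 kcal/mol, above the difference's 0.2 kcal/mol yet under two times that; the counts compare one setting with the other and give no verdict on either level.

In this pair the difference changes by 0.2 kcal/mol, within the rule's 1.0 kcal/mol; the hydrogen member stays the lower member, at M06-2X/def2-TZVP and at ωB97M-V/def2-TZVP.

How often such an estimate holds was counted on some computed cases of the class; for further cases it may hold less often.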